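Notes to self on the cycloaddition `N#C[C:2]#[N+:8][O-:3].C[C:7](C)=[CH:6]C#N>>C[C:7]1(C)[C:2](C#N)=[N:8][O:3][C@H:6]1C#N`. What the forecaster could see: the two drawn reactants, the drawn product, the list of bonds that change, and the level and medium that the answer was wanted for. What it could not see: any energy, any length, any bond order from the calculation.

First the structures, which anyone can read. One reactant is a chain in which a cyano group sits on C2, C2 is drawn triply bonded to N8, and N8 carries the formal positive charge next to the formally negative O3. The other is an alkene in which C7 carries two methyl groups and C6 carries a hydrogen and a cyano group. In the product C2-C7 is a new bond and O3-C6 is a new bond. The ring of the drawn product has five members, with the two methyl groups and the two cyano groups still on the atoms that bore them. For the names used below, partner A is `N#C[C:2]#[N+:8][O-:3]`, which bears C2, O3 and N8, and partner B is `C[C:7](C)=[CH:6]C#N`, which bears C6 and C7.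

Now the forecast, retold briefly. The forecaster reasoned that the cyano group would make the carbon end of the three-atom chain strongly electrophilic. It reasoned that the cyano group on the alkene would polarise the double bond as well, so that neither frontier-orbital pairing should be especially helpful. The forecaster thought that a trisubstituted alkene would react less readily than a terminal one, and that the approach to the fully substituted C7 would cost something extra. The barrier was therefore expected to lie somewhat above the usual value for an unencumbered addition of this kind. On geometry, the forecaster assumed that the carbon-carbon bond would usually be the more developed of the two new bonds in such additions. It reasoned that the two methyl groups would push the carbon-carbon contact outward, so that the two distances should come closer to each other. With both contacts expected to be engaged but still well beyond their final lengths, the forecaster concluded that the transition state would be central.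

On to the calculation, geometry first. The reacting atoms at the saddle point form a ring of five atoms. The optimised saddle point has C2-C7 measuring 2.16 Å at the transition state. On that carbon-carbon distance, the forecast of 2.25 Å for C2-C7 was 0.09 Å too long, which counts as a hit. The oxygen end comes next, with O3-C6 measuring 2.36 Å. The forecast of 2.40 Å for O3-C6 was 0.04 Å too long, which counts as a hit. For reference, the finished ring shows C2-C7 measuring 1.53 Å at the product end of the path and O3-C6 measuring 1.45 Å.

Next question: what does each partner pay to reach that geometry, and what comes back? Convention before any energy: what follows is electronic energy at ωB97M-V/def2-TZVP on geometries from B3LYP-D3(BJ)/def2-SVP in the gas phase wherever nothing else is named, with each barrier counted from the separated molecules. Splitting the climb into its parts, the 21.8 kcal/mol of electronic energy to distort partner A, the 7.8 kcal/mol of electronic energy to distort partner B and the electronic interaction energy of -16.1 kcal/mol between them add up to the barrier of 13.5 kcal/mol in electronic energy above the separated molecules at B3LYP-D3(BJ)/def2-SVP in the gas phase. I want the orbital side in my notes too: the gap from the HOMO of partner A to the LUMO of partner B at B3LYP-D3(BJ)/def2-SVP, 7.2 eV, is larger than the gap from the HOMO of partner B to the LUMO of partner A at B3LYP-D3(BJ)/def2-SVP, 5.0 eV. A definition before any charge: by bond order is meant the Wiberg bond order in the IAO basis, by charge the IAO charge, at B3LYP-D3(BJ)/def2-SVP. The charge flow between the fragments is on the same page: partner A has taken up 0.08 e of charge at the transition state.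

How high is the climb at the level that was asked for? The calculation gives a 17.4 kcal/mol barrier in electronic energy above the separated molecules at ωB97M-V/def2-TZVP//B3LYP-D3(BJ)/def2-SVP in the gas phase. Verdict for the height: the blind forecast of 16.0 kcal/mol for the barrier in electronic energy above the separated molecules at ωB97M-V/def2-TZVP//B3LYP-D3(BJ)/def2-SVP in the gas phase was 1.4 kcal/mol too low, which counts as a hit. The other side of the hill is a -42.1 kcal/mol reaction energy in electronic energy between the separate, relaxed molecules of the two sides at ωB97M-V/def2-TZVP//B3LYP-D3(BJ)/def2-SVP in the gas phase.

Last question: how far along the way does the saddle point lie? For the carbon-carbon contact, C2-C7 stands at 34% of its change in bond order at the transition state, and for the oxygen contact, O3-C6 stands at 23% of its change in bond order. Averaging over them, the two forming bonds have made 28% of their change in bond order on average. As for the course of the path, along the path the bonds change in one stage. Regarding the position, the blind forecast that the transition state would be central does not hold: the transition state is early.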